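Start with what the drawing shows. In `C=C[C:1]#[N+:4][O-:6]` the carbon C1 carries a vinyl group on one side and is tied to N4 on the other, and N4 bears the formal positive charge while the terminal O6 bears the negative one. In `COC(=O)[C:9]#[C:8]C(F)(F)F` the two alkyne carbons each carry a group of their own: the methyl ester sits on C9 and the trifluoromethyl group sits on C8. The product `C=C[c:1]1[n:4][o:6][c:8](C(F)(F)F)[c:9]1C(=O)OC` is a ring of five atoms as drawn, with the vinyl group still on C1, the ester on C9 and the trifluoromethyl group on C8, next to the ring oxygen.

Reading across the arrow, two new bonds are needed. C1-C9 forms between the carbon end of the first molecule and the ester-bearing alkyne carbon. O6-C8 forms between the oxygen end and the carbon that holds the trifluoromethyl group. At the saddle point the reacting atoms form a ring of five atoms.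

How high is the climb to that saddle point? And does the answer stay put when the same geometries are given to another method? Any figure needs its terms fixed beforehand: what follows is electronic energy at ωB97M-V/def2-TZVP on geometries from B3LYP-D3(BJ)/def2-SVP in the gas phase wherever nothing else is named, with each barrier counted from the separated molecules. On those terms the calculation finds a barrier in electronic energy above the separated molecules at ωB97M-V/def2-TZVP//B3LYP-D3(BJ)/def2-SVP in the gas phase that comes to 9.6 kcal/mol.

That is one way of quoting this saddle point. Set side by side, the barrier in electronic energy above the separated molecules in the gas phase, always with the saddle point and the minima on both sides as optimised at B3LYP-D3(BJ)/def2-SVP, comes to 6.2 kcal/mol at B3LYP-D3(BJ)/def2-SVP, 9.5 kcal/mol at B3LYP-D3(BJ)/def2-TZVP, 6.3 kcal/mol at PBE0-D3(BJ)/def2-SVP, 9.0 kcal/mol at PBE0-D3(BJ)/def2-TZVP and 9.6 kcal/mol at ωB97M-V/def2-TZVP.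

What does each method do against the one that supplied the geometries? Keeping the functional, in electronic energy in the gas phase, the change from B3LYP-D3(BJ)/def2-SVP to B3LYP-D3(BJ)/def2-TZVP//B3LYP-D3(BJ)/def2-SVP raises the barrier, counted from the separated molecules, by 3.4 kcal/mol. Swapping the functional alone, in electronic energy in the gas phase, the change from B3LYP-D3(BJ)/def2-SVP to PBE0-D3(BJ)/def2-SVP//B3LYP-D3(BJ)/def2-SVP moves the barrier, counted from the separated molecules, by 0.1 kcal/mol, which counts as about the same. With both swapped, in electronic energy in the gas phase, the change from B3LYP-D3(BJ)/def2-SVP to PBE0-D3(BJ)/def2-TZVP//B3LYP-D3(BJ)/def2-SVP raises the barrier, counted from the separated molecules, by 2.8 kcal/mol.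

What remains is the surroundings. For the polar medium in its one description, going from the gas phase to a conductor-like polarizable continuum model of acetonitrile at B3LYP-D3(BJ)/def2-SVP, in electronic energy, raises the barrier, counted from the separated molecules, by 1.9 kcal/mol. In its other description, going from the gas phase to the SMD (solvation model based on density) continuum model of acetonitrile at B3LYP-D3(BJ)/def2-SVP, in electronic energy, raises the barrier, counted from the separated molecules, by 2.0 kcal/mol. Finally, for the aromatic medium, going from the gas phase to the SMD (solvation model based on density) continuum model of toluene at B3LYP-D3(BJ)/def2-SVP, in electronic energy, raises the barrier, counted from the separated molecules, by 2.0 kcal/mol.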